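`N#CC[C@@H:2]1[C:1](=O)[CH:6]=[C:3]1Cl`

The reactant holds a ring of four carbon atoms. C1 carries the carbonyl oxygen. C2, bonded to C1, carries a hydrogen and the cyanomethyl group. C3, bonded to C2 on the other side, carries the chlorine. C6 carries a hydrogen and closes the ring between C1 and C3, joined to C3 by the ring's double bond.

The step as drawn is `N#CC[C@@H:2]1[C:1](=O)[CH:6]=[C:3]1Cl>>N#CC/[CH:2]=[C:3](/Cl)[CH:6]=[C:1]=O`. Reading across the arrow, C1-C2 breaks and the ring is gone. C1-C6 rises to a double bond, C3-C2 rises to a double bond, and C6-C3 drops to a single bond. As drawn, from left to right, this step is an electrocyclic ring opening of a cyclobutenone to a vinylketene.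

The bonds are now read, and three things stay open: how high the barrier stands, from which point it is counted, and how far its number depends on the level of theory.

How high is the climb to the saddle point? The terms come before the number: unless something else is named, an energy here is an electronic energy at ωB97M-V/def2-TZVP on geometries from B3LYP-D3(BJ)/def2-SVP in the gas phase, and a barrier is counted from the reactant at its lowest located minimum. For this step the calculation gives a 29.3 kcal/mol barrier in electronic energy above the reactant at its lowest located minimum at ωB97M-V/def2-TZVP//B3LYP-D3(BJ)/def2-SVP in the gas phase.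

From which point is that climb counted? The path itself offers a second start, and with it the step has a 29.3 kcal/mol barrier in electronic energy above the minimum at the reactant end of the path at ωB97M-V/def2-TZVP//B3LYP-D3(BJ)/def2-SVP in the gas phase.

How far does the number for this one saddle point depend on the level of theory? Keeping the structures of the saddle point and of the minima on both sides as B3LYP-D3(BJ)/def2-SVP gave them, the barrier in electronic energy above the reactant at its lowest located minimum in the gas phase is 26.4 kcal/mol at B3LYP-D3(BJ)/def2-SVP, 25.9 kcal/mol at B3LYP-D3(BJ)/6-31G(d), 24.6 kcal/mol at B3LYP-D3(BJ)/def2-TZVP, 27.8 kcal/mol at PBE0-D3(BJ)/def2-TZVP and 29.3 kcal/mol at ωB97M-V/def2-TZVP.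

Each of these can also be held against the level that supplied the geometries. The change of basis set comes in two cases, and the one gives this: set against B3LYP-D3(BJ)/def2-SVP, B3LYP-D3(BJ)/6-31G(d)//B3LYP-D3(BJ)/def2-SVP moves the barrier, counted from the reactant at its lowest located minimum, by 0.5 kcal/mol, which counts as about the same, both in electronic energy in the gas phase. The other case has a shift of its own: set against B3LYP-D3(BJ)/def2-SVP, B3LYP-D3(BJ)/def2-TZVP//B3LYP-D3(BJ)/def2-SVP lowers the barrier, counted from the reactant at its lowest located minimum, by 1.8 kcal/mol, both in electronic energy in the gas phase. A different functional brings one more: set against B3LYP-D3(BJ)/def2-SVP, PBE0-D3(BJ)/def2-TZVP//B3LYP-D3(BJ)/def2-SVP raises the barrier, counted from the reactant at its lowest located minimum, by 1.4 kcal/mol, both in electronic energy in the gas phase.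

Where does the step lead? The product `N#CC/[CH:2]=[C:3](/Cl)[CH:6]=[C:1]=O` is an open chain, the vinylketene, with C1 between its oxygen and C6, the chlorine still on C3 and the cyanomethyl group still on C2.

The step has a -0.2 kcal/mol reaction energy in electronic energy between the minima at the two ends of the path at B3LYP-D3(BJ)/def2-SVP in the gas phase.

It also has a 0.8 kcal/mol reaction energy in electronic energy between the minima at the two ends of the path at ωB97M-V/def2-TZVP//B3LYP-D3(BJ)/def2-SVP in the gas phase.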